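`C=C[C:2]#[N+:7][O-:5].COC(=O)C1=CC(=O)[CH:4]=[CH:1]C1=O`

Two bonds have to be made: C2-C1 and O5-C4. Nothing in the drawing is cut outright. As drawn, C2-N7 goes from a triple bond to a double bond, and C1-C4 drops to a single bond. O5 stays attached to N7 on both sides of the arrow.

The whole step with its labels: `C=C[C:2]#[N+:7][O-:5].COC(=O)C1=CC(=O)[CH:4]=[CH:1]C1=O>>C=C[C:2]1=[N:7][O:5][C@H:4]2C(=O)C=C(C(=O)OC)C(=O)[C@@H:1]12`.

The step drawn here, read from left to right, is a 1,3-dipolar cycloaddition of a nitrile oxide to an alkene.

Take the partners one at a time. `C=C[C:2]#[N+:7][O-:5]` is a short chain: a vinyl group on C2, C2 triply bonded to N7, and N7 bonded to O5, with a formal plus on N7 and a formal minus on O5. `COC(=O)C1=CC(=O)[CH:4]=[CH:1]C1=O` is a six-membered ring with two ring carbonyl groups and two ring double bonds. One of these double bonds is C1-C4, and each of its two carbons carries one hydrogen and has a ring carbonyl carbon as neighbour. The other double bond carries the methyl ester group on one of its carbons.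

Now the other side of the arrow, `C=C[C:2]1=[N:7][O:5][C@H:4]2C(=O)C=C(C(=O)OC)C(=O)[C@@H:1]12`. The ester-bearing double bond is still there, and so are the vinyl group and both ring carbonyl groups. The formal charges are gone. A new five-membered ring is fused to the six-membered ring, and it holds a nitrogen and an oxygen bonded to each other.

Open points for the path. How many stages does it have? Where along it does the transition state lie? How high is the barrier? At what point does each new bond reach the midpoint of its change?

Convention for everything below: energies are given in electronic energy at B3LYP-D3(BJ)/def2-SVP in the gas phase, unless something else is named, and a barrier is counted from the complex of the two partners. Also, bond orders are Wiberg bond orders in the IAO basis.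

To watch: the two new bonds, each with its distance and its bond order. At 25% of the stretch of the path in which the bonds change the electronic energy at B3LYP-D3(BJ)/def2-SVP in the gas phase is 13.1 kcal/mol above the complex of the two partners, with C2-C1 at 2.33 Å (bond order 0.16), O5-C4 at 2.39 Å (0.13).

Next, the saddle point and its place on the path. The transition state comes at 39% of the stretch of the path in which the bonds change. Judged by how far the bond changes have come, the transition state is early.

What do the two new bonds look like at that spot? At 39% of the stretch of the path in which the bonds change the electronic energy at B3LYP-D3(BJ)/def2-SVP in the gas phase is 14.9 kcal/mol above the complex of the two partners, with C2-C1 at 2.14 Å (bond order 0.32), O5-C4 at 2.26 Å (0.24).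

Now its height. The step carries a barrier of 14.9 kcal/mol in electronic energy above the complex of the two partners at B3LYP-D3(BJ)/def2-SVP in the gas phase. Next to it goes a barrier of 16.8 kcal/mol in electronic energy above the complex of the two partners at ωB97M-V/def2-TZVP//B3LYP-D3(BJ)/def2-SVP in the gas phase.

Then the count of stages. The path has a single stage.

Where does each new bond reach the midpoint of its change? C2-C1 reaches half of its change at 50% of the stretch of the path in which the bonds change, and O5-C4 reaches half of its change at 60% of that stretch.

Further on, the same two distances and bond orders are again what to look at, now on the far side of the saddle point. At 98% of the stretch of the path in which the bonds change the electronic energy at B3LYP-D3(BJ)/def2-SVP in the gas phase is 17.2 kcal/mol below the complex of the two partners, with C2-C1 at 1.57 Å (bond order 0.92), O5-C4 at 1.61 Å (0.82).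

The point at 98% of that stretch is not the path's end: its energy stands 5.0 kcal/mol above the minimum at the product end of the path. The step shows a reaction energy in electronic energy between the minima at the two ends of the path at B3LYP-D3(BJ)/def2-SVP in the gas phase that comes to -22.2 kcal/mol. This step's reaction energy is better taken from ωB97M-V/def2-TZVP, which on the same geometries gives -32.6 kcal/mol.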